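What does tying the two oxygens of the acetal into a ring do to the barrier of this ring closure, and to the two new bonds at the transition state?

Let us read the drawing together, beginning with the 1,3-dioxolan-2-yl member: `C[N+:3](=[CH2:7])[CH2-:1].C1COC(C[C:2]#[CH:5])O1>>C[N:3]1[CH2:7][CH:5]=[C:2](CC2OCCO2)[CH2:1]1`. The small partner, `[CH2:7]=[N+:3]([CH2-:1])C`, has N3 in the middle, with a methylene end on either side, C7 and C1. The other partner is `[CH:5]#[C:2]CC1OCCO1`, whose triple bond joins the terminal carbon C5 to the inner carbon C2. Two bonds form, C7-C5 and C1-C2, and a ring of five atoms closes through N3, C7, C5, C2 and C1. C7-N3 drops to a single bond, and C5-C2 stands as a double bond in the product.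

Now the one change. The other member keeps the same small partner and takes `[CH:5]#[C:2]CC(OC)OC` in place of the ring compound. Both groups hold two oxygens on one carbon: in the 1,3-dioxolan-2-yl group a two-carbon bridge joins them, and in the dimethoxymethyl group each oxygen carries its own methyl. The group sits on neither reacting atom, and a methylene stands between it and C2. Does the barrier respond to a change at that distance? Does the bond at C2 respond, or the bond at C5?

Take the barrier. What follows is electronic energy at ωB97M-V/def2-TZVP on geometries from B3LYP-D3(BJ)/def2-SVP in the gas phase, with each barrier counted from the separated molecules, wherever nothing else is named. In the calculation, from the dimethoxymethyl member to the 1,3-dioxolan-2-yl member the barrier in electronic energy above the separated molecules at ωB97M-V/def2-TZVP//B3LYP-D3(BJ)/def2-SVP in the gas phase goes up by 1.5 kcal/mol, from -0.8 kcal/mol to 0.7 kcal/mol.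

Now to each transition state. Charges are IAO charges and bond orders are Wiberg bond orders in the IAO basis, at B3LYP-D3(BJ)/def2-SVP. Begin at the carbon nearest the group: how long is C1-C2 in each member? In the optimised structures, C1-C2 at the transition state of the 1,3-dioxolan-2-yl member, 2.53 Å, is shorter than that bond at the transition state of the dimethoxymethyl member, 2.57 Å. Then the terminal carbon of the triple bond, with the same question for C7-C5. Here, C7-C5 at the transition state of the 1,3-dioxolan-2-yl member, 2.54 Å, is longer than that bond at the transition state of the dimethoxymethyl member, 2.47 Å.

Next, set the two distances of each member against each other. In the 1,3-dioxolan-2-yl member, C7-C5 at the transition state of the 1,3-dioxolan-2-yl member, 2.54 Å, and C1-C2, 2.53 Å, are about the same. In the dimethoxymethyl member, C7-C5 at the transition state of the dimethoxymethyl member, 2.47 Å, is shorter than C1-C2, 2.57 Å. How evenly do the two bonds develop? By the computed bond orders, C7-C5 and C1-C2 are about equally far along at the transition state of the 1,3-dioxolan-2-yl member. Likewise, C7-C5 and C1-C2 are about equally far along at the transition state of the dimethoxymethyl member. And where on the path does each saddle point stand? As computed, the transition state is early in both members.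

What of the charges on the four carbons that react? In the calculation's structures, the two members are about the same in the charge on C7, the charge on C1, the charge on C5 and the charge on C2, all at the transition state.

Where does the step end? As computed, the reaction energy in electronic energy between the separate, relaxed molecules of the two sides at ωB97M-V/def2-TZVP//B3LYP-D3(BJ)/def2-SVP in the gas phase for the dimethoxymethyl member, -87.3 kcal/mol, is higher than that for the 1,3-dioxolan-2-yl member, -88.4 kcal/mol.

Does the C7-C5 distance at the transition state go along with the barrier here?

In this pair the lower barrier in electronic energy above the separated molecules at ωB97M-V/def2-TZVP//B3LYP-D3(BJ)/def2-SVP in the gas phase goes with the shorter C7-C5 distance at the transition state.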